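Look at which groups sit on the reacting atoms in this step: `CC(C)/[CH:7]=[N+:3](/C)[CH2-:6].Cl[C:5]#[CH:9]>>CC(C)[C@@H:7]1[N:3](C)[CH2:6][CH:9]=[C:5]1Cl`. As drawn, from left to right, this step is a 1,3-dipolar cycloaddition of an azomethine ylide to an alkyne.

What do you find on the left? In `[CH2-:6]/[N+:3](C)=[CH:7]\C(C)C`, C7 carries an isopropyl group and one hydrogen and is double-bonded to N3, which carries a methyl group and the formal positive charge. C6, a methylene end on N3, carries the formal negative charge. The partner, `[CH:9]#[C:5]Cl`, is an alkyne with chlorine on C5 and hydrogen on C9. And on the right? `CC(C)[C@H:7]1[C:5](Cl)=[CH:9][CH2:6][N:3]1C` is one neutral molecule with a ring of five atoms: C7, N3, C6, C9 and C5.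

Which bonds are new? C7-C5 forms, and C6-C9 forms. The chlorine-bearing alkyne carbon is thus the one joined to the isopropyl-bearing carbon, and the methylene end is joined to the alkyne carbon with the hydrogen. Is any bond gone? None entirely, as drawn: C7-N3 drops to a single bond, and C5-C9, triple on the left, is a double bond on the right. The formal charges on N3 and C6 are gone. C7 now carries four different groups, and the product is drawn with one configuration there.

By reaction energy is meant the difference between the separate, relaxed molecules of the two sides; both levels are run on one set of geometries, from B3LYP-D3(BJ)/def2-SVP; the energies are electronic, in the gas phase. At M06-2X/def2-TZVP this step's reaction energy is -89.2 kcal/mol; at ωB97M-V/def2-TZVP it is -94.6 kcal/mol; that is a shift of -5.4 kcal/mol. For this class (482 counted steps), shifts run from -6.7 kcal/mol to -4.3 kcal/mol in eight cases of ten, with a median of -5.5 kcal/mol; among those counted, this step lies inside that span. With a further step of this class in hand, take 5.5 kcal/mol off its reaction energy at M06-2X/def2-TZVP to estimate the one at ωB97M-V/def2-TZVP; 1.2 kcal/mol is the margin (how far that span reaches from its median); the margin is on the shift between the two levels alone, not on how accurate either level is. On this step: -89.2 kcal/mol less 5.5 kcal/mol gives -94.7 kcal/mol; at ωB97M-V/def2-TZVP the calculation gives -94.6 kcal/mol; the difference, 0.1 kcal/mol, is inside the margin.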